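A: Here is the drawing: `C1(=O)C(C(C)(CC(=O)[O-:6])C)=C(C(=O)C(=C1)C)C.C[CH2:3][Br:7]>>CC(CC([O:6][CH2:3]C)=O)(C)C1=C(C(C(C)=CC1=O)=O)C.[Br-:7]`. O6 is one of the two oxygens of a carboxylate, which bears a formal negative charge. That carboxylate is joined through a methylene and then a carbon with two methyl groups to a six-membered ring carrying two ketone groups.

B: And the other partner?

A: C3 bears a methyl group, two hydrogens and Br7. Between the two sides of the drawing, O6-C3 forms and C3-Br7 breaks.

A: As drawn, the step is a substitution of halide by a carboxylate.

B: How high is the barrier, then? Which kind of energy do we quote, and counted from where?

A: To fix terms, barriers count from the separated molecules, in gas-phase electronic energy, except where stated. The source of the geometries and energies is the neural network potential OrbMol v2. The calculation gives the step a 3.4 kcal/mol barrier in electronic energy above the isolated molecules. The barrier comes from a single initial conformer.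

B: And once electronic energy gives way to free energy?

A: Next comes a 16.4 kcal/mol barrier in free energy (1 atm, 298 K, Grimme's treatment of low modes) above the separate molecules. Free energy instead of electronic energy lifts the barrier from the isolated molecules by 13.0 kcal/mol.

B: What does that treatment of low modes do?

A: It places the entropy of each vibration between that of a harmonic oscillator and that of a free rotor, and the softer the vibration, the closer to the rotor, while zero-point energy and enthalpy stay harmonic.

B: Now the zero. Do we count from the separate molecules, or from the pair that the two partners form?

A: The second choice gives a 15.9 kcal/mol barrier in electronic energy above the complex of the two partners. From the complex of the two partners the electronic barrier is 12.5 kcal/mol higher than from the isolated molecules.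

B: And in free energy, from that same pair?

A: There the step has a 16.9 kcal/mol barrier in free energy above the complex of both partners. The potential approximates ωB97M-V with def2-TZVPD.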